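`C[CH2:3][OH:1].C1CC([N:2]=[CH2:5])C1`

Which of the bonds H3-C5, H1-N2, H3-C3 and O1-H1 are made, and which are broken, in `C[CH2:3][OH:1].C1CC([N:2]=[CH2:5])C1>>C[CH:3]=[O:1].C1CC([NH:2][CH3:5])C1`?

The step drawn here, read from left to right, is an uncatalysed transfer of two hydrogens from an alcohol to an imine.

H3 passes from C3 to C5: H3-C3 breaks and H3-C5 forms. H1 passes from O1 to N2: O1-H1 breaks and H1-N2 forms.

What sits at these atoms in the reactants? In the ethanol `C[CH2:3][OH:1]`, C3 bears O1, H3, a methyl group and one further hydrogen. In the imine `[CH2:5]=[N:2]C1CCC1`, N2 is double-bonded to the methylene carbon C5 and single-bonded to a carbon of a four-membered ring.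

What becomes of the bonds between the heavy atoms? C3-O1 rises to a double bond, giving the acetaldehyde `CC=O`. C5-N2 drops to a single bond, giving the amine `[CH3:5][NH:2]C1CCC1`, whose C5 is a methyl group.

A solvent model enters by single points alone, on the geometries optimised in the gas phase; the level is B3LYP-D3(BJ)/def2-SVP throughout, and the kind of energy is electronic; every barrier is taken from the separated molecules.

From the gas phase to a conductor-like polarizable continuum model of acetonitrile this step's barrier goes from 17.1 kcal/mol to 18.4 kcal/mol; the shift with the change of medium is +1.3 kcal/mol.

Taking the 167 counted steps of the class together, eight of ten shifts lie from +0.6 kcal/mol to +1.9 kcal/mol, around a median of +1.3 kcal/mol; this step belongs to those counted and lies within that span.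

When a further step of the class is taken up, to get the barrier in the conductor-like model of acetonitrile, add 1.3 kcal/mol to the one in the gas phase; the margin that goes with the estimate is 0.7 kcal/mol (so far does the span reach from its median); the margin tells how well the one medium's barrier can stand in for the other's, nothing on the continuum model's accuracy; the margin of this class is larger than half of its median shift (0.7 kcal/mol against 1.3 kcal/mol): in eight of ten counted steps the barrier shifts the same way, by +0.6 kcal/mol at one end and +1.9 kcal/mol at the other.

For the step at hand, 17.1 kcal/mol plus 1.3 kcal/mol gives 18.4 kcal/mol, the very value computed in the conductor-like model of acetonitrile, to the tenth; without the 1.3 kcal/mol of the rule the gap is 1.3 kcal/mol. With the geometries unchanged, a better level, ωB97M-V/def2-TZVP, gives this step a gas-phase barrier of 28.7 kcal/mol.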